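Bonds to make and break in `C[N+:4]([CH-:1][C:5](C(F)(F)F)=[CH2:9])=[CH2:8]>>C[N:4]1[CH:1]=[C:5](C(F)(F)F)[CH2:9][CH2:8]1`: none breaks outright, and C8-C9 is the one to make. The step drawn here, read from left to right, is a 1,5-electrocyclisation of a C-vinyl azomethine ylide.

Left side: an open chain with five atoms in a row, C8, N4, C1, C5 and C9. N4 holds the formal positive charge, with a double bond to the methylene end C8, a single bond to C1, and a methyl group. C1 carries one hydrogen and the formal negative charge. C5 bears the trifluoromethyl group and has a double bond to the second methylene end, C9. Right side: a neutral molecule with no formal charges, built on a five-membered ring of N4, C1, C5, C9 and C8. The new C8-C9 bond joins the two methylene ends and closes that ring. N4-C8 drops to a single bond. C5-C9 drops to a single bond as well. C1-C5 rises to a double bond. N4 ends up with single bonds to three carbons: the methyl carbon, C1 and C8.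

Both levels are run on one set of geometries, from B3LYP-D3(BJ)/def2-SVP; each reaction energy is taken between the reactant and the product, each at its lowest located minimum; the comparison is of electronic energies in the gas phase. This step's reaction energy reads -43.1 kcal/mol at M06-2X/def2-TZVP and -46.9 kcal/mol at ωB97M-V/def2-TZVP; that is a shift of -3.8 kcal/mol. Within the class, over 124 counted steps, the shift has its median at -3.5 kcal/mol; -4.4 kcal/mol to -2.1 kcal/mol holds eight of ten; this step, one of those counted, lies inside that span. For a further step in this class, the estimate of the reaction energy at ωB97M-V/def2-TZVP is the value at M06-2X/def2-TZVP less 3.5 kcal/mol; the margin is 1.4 kcal/mol, as far as that span reaches from the median; the margin tells how well the one level can stand in for the other in this class, not how accurate either is. For this step the rule yields -43.1 kcal/mol less 3.5 kcal/mol, that is -46.6 kcal/mol; the value computed at ωB97M-V/def2-TZVP is -46.9 kcal/mol; 0.3 kcal/mol apart, inside the margin.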